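Start from the drawing: `C[CH:2]=O.C[C:4](C)=[C:6](N)O>>C[C:2](=O)[C:4](C)(C)[CH:6](N)O`. On the left, C2 is the carbonyl carbon of an aldehyde, with a methyl group and an oxygen on it and H2 as its hydrogen. In the other molecule, a carbon-carbon double bond joins C4 and C6; C4 carries two methyl groups, and C6 carries an amino group and a hydroxyl group. The class of this step gathers steps that start from two molecules, drawn from a public data set and recomputed alike, in each of which, as here, a carbon-carbon bond forms, a carbon-hydrogen bond forms, a carbon-hydrogen bond breaks and a carbon-carbon double bond becomes a single bond. The class takes in which changing bonds share an atom and leaves out all else in a structure; in size the members go up to 10 non-hydrogen atoms. For my notes, the labels: the carbon-carbon bond that forms is C4-C2, joining the aldehyde carbon to the alkene carbon with the two methyl groups. The carbon-hydrogen bond that breaks is C2-H2, on the aldehyde carbon. The carbon-hydrogen bond that forms is C6-H2, on the alkene carbon with the amino and hydroxyl groups. C6-C4 drops to a single bond. At the saddle point, the reacting atoms C2, C4, C6 and H2 form a ring of four atoms. The product `C[C:2](=O)[C:4](C)(C)[CH:6](N)O` is a ketone: C2 now bears C4 in place of H2, C4 has four carbon neighbours, and C6 bears the former H2 next to its amino and hydroxyl groups. Geometries from B3LYP-D3(BJ)/def2-SVP; on them electronic energies in the gas phase, barriers from the separated molecules. From B3LYP-D3(BJ)/def2-SVP to ωB97M-V/def2-TZVP this step's barrier goes from 39.2 kcal/mol to 43.6 kcal/mol: by +4.4 kcal/mol. Among the 86 steps of its class computed alike the median move is +3.6 kcal/mol; between +1.1 kcal/mol and +5.8 kcal/mol lie eight of ten: this step lies inside that span. What carries over to a next step computed alike is the barrier at B3LYP-D3(BJ)/def2-SVP plus the class's median, with an allowance of 2.5 kcal/mol, as an estimate of the barrier at ωB97M-V/def2-TZVP: the sum lay that near in eight of ten or more of the steps counted. With nothing added this step's barrier at B3LYP-D3(BJ)/def2-SVP lies 4.4 kcal/mol from the one at ωB97M-V/def2-TZVP; the class's median brings it to 42.8 kcal/mol, which is 0.8 kcal/mol off: within the allowance. This step is one of the 86 steps counted.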